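`Cc1cc(C)c(S(=O)(=O)Nc2cc[c:1]([OH:3])[c:6](-[c:5]3[c:7]4[cH:10]cccc4cc[c:8]3[OH:11])[cH:4]2)cc1C`

The part that moves is C6-C5, the single bond between a benzene ring and a naphthalene unit. Here is the whole molecule: `Cc1cc(C)c(S(=O)(=O)Nc2cc[c:1]([OH:3])[c:6](-[c:5]3[c:7]4[cH:10]cccc4cc[c:8]3[OH:11])[cH:4]2)cc1C`. No bond forms or breaks: this is the passage of two linked aromatic rings through a common plane. Start with what hangs off each side. The benzene ring holds a sulfonamide nitrogen, and from that nitrogen a sulfonyl group leads out to a further benzene ring with methyl groups on it. That tail sits away from the moving bond, at the far end of the molecule, and I'll leave it aside for these notes. A neural network potential named OrbMol v2 produced both energies and geometries. Now zoom in on the bond itself. Of the four atoms beside the axis, C8 bears a hydroxy group, C7 belongs to a fused ring, C1 bears a hydroxy group and C4 bears a hydrogen. Going through the plane brings C1 past C7 and C4 past C8. That is the path these notes follow.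

The drawing alone leaves several things open. How far do the ring planes come together at the top? Which hydrogens get in each other's way on the C1 side, and what meets on the C4 side? Does the hydroxy group at C1 stay put while the rings pass? Does the bond C6-C5 stretch, and does the angle at C5 open up? What does the passage cost, and do start and finish end up level?

Take the shape first. At the outset the angle between the two ring planes is about 65°, at the top 20°, at the finish about 65°. The dihedral angle C1-C6-C5-C8 is 168° at the top. Where C1 passes C7, H3···H10 closes to 1.79 Å at the top. The group joined through C1-O3 turns as well. At the top, where C4 meets C8, H4···O11 is down to 2.04 Å. At the outset C6-C5 is 1.49 Å, at the top 1.52 Å, at the finish 1.49 Å. At the top the angle C6-C5-C7 comes to 127°; it is 122° at the outset and 121° at the finish. Those are the geometry answers. The potential was fitted to ωB97M-V in def2-TZVPD. Now the energies, taken along that same path. Numbers mean gas-phase electronic energy, counted from the starting form. Getting from the outset to the top takes a 29.0 kcal/mol barrier. One starting conformer stands behind the barrier. End minus start comes to 0.2 kcal/mol, and the two count as level. The passage with C1 facing C8 was not computed.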